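Start with the groups at the reacting atoms, as drawn: `FC(F)C[C:1]#[CH:4].C[BH:9]C>>C[B:9](C)[C:1](CC(F)F)=[CH2:4]`. The alkyne `FC(F)C[C:1]#[CH:4]` carries a methylene group on its inner carbon C1, with a difluoromethyl group beyond that methylene, and one hydrogen on its end carbon C4. The borane `C[BH:9]C` has two methyl groups on B9 and the hydrogen H9 on that same boron. The right side is one molecule, `C[B:9](C)[C:1](CC(F)F)=[CH2:4]`, an alkene with boron on one of its two alkene carbons.

The step drawn here, read from left to right, is a hydroboration of an alkyne by a free monomeric borane, boron and hydrogen adding to one side over four centres.

Read left to right, two bonds are new and one is gone. C1-B9 forms, which puts boron on the carbon with the methylene group. C4-H9 forms, which gives the end carbon a second hydrogen. B9-H9 breaks, which leaves boron with three carbon groups. C1-C4 drops from the triple bond of the alkyne to the double bond of the product.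

Energies, geometries and harmonic frequencies alike come from B3LYP-D3(BJ)/def2-SVP, gas phase; the class is one in which two molecules become one; the two reaction energies told here are taken between the separate, relaxed molecules of the two sides, as the product side's energy less the reactant side's. This step's reaction energy: -54.6 kcal/mol in electronic energy, -50.1 kcal/mol with zero-point energy; the correction is +4.5 kcal/mol. Every vibration keeps some energy even at absolute zero, its zero-point energy; one molecule made from two has more vibrations than the two had together. Over 22,029 computed steps of every class in which two molecules become one (up to 28 non-hydrogen atoms), the corrections centre on a median of +4.5 kcal/mol, with four in five between +3.4 kcal/mol and +5.6 kcal/mol; so a step of no known class is estimated by its electronic reaction energy plus 4.5 kcal/mol, with 1.1 kcal/mol as the margin. That margin comes from the classes counted, most of them cycloadditions, and holds less often outside them. For the 104 steps counted in this class alone the correction has a median of +4.4 kcal/mol and spans +3.8 kcal/mol to +4.6 kcal/mol in four cases of five; this step's own correction lies inside that range. The finer rule puts the reaction energy with zero-point energy of a further step of the class at its electronic reaction energy plus 4.4 kcal/mol, margin 0.6 kcal/mol (how far that range reaches from its median); what the margin covers is the correction's spread, not the error of a reaction energy. On this step the rule by the count of molecules gives -50.1 kcal/mol, which is the computed value to the tenth. The class's rule, worked likewise: -54.6 kcal/mol plus 4.4 kcal/mol gives -50.2 kcal/mol, 0.1 kcal/mol from the computed -50.1 kcal/mol, inside the class's margin of 0.6 kcal/mol; here the coarser rule comes nearer.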